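Let us put the step on the board: `CCC(C)(C)[CH:9]=[O+:2][BH-:1](C)C>>CCC(C)(C)[CH2:9][O:2][B:1](C)C`. The forecaster thought that the positive oxygen O2 would leave C9 strongly electrophilic. The step drawn here, read from left to right, is a hydride shift from boron to carbon in the Lewis adduct of a borane and a carbonyl compound.

Reading the drawing from the left, O2 carries a positive formal charge and is double-bonded to C9, while B1 carries a negative formal charge, two methyl groups and H1. C9 also bears a tertiary alkyl group with two methyl groups and an ethyl group. On the right, the former H1 stands on C9, C9-O2 drops to a single bond, and B1 is neutral with three bonds. So H1-C9 forms and B1-H1 breaks.

The forecaster reasoned that the existing boron-oxygen link would keep the hydride in the right place. The forecaster argued that the cationic carbon should pull the hydride strongly, and that boron should not hold the hydride tightly. The forecaster expected a markedly downhill step, since charge separation would vanish and a strong carbon-hydrogen bond would be made. The forecaster concluded that the barrier would be low and that the transition state would be early. The saddle point should show the boron-hydrogen bond only slightly stretched and the forming carbon-hydrogen bond still long.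

Now we turn to the calculation, and we begin with the height of the climb. The setting, unless another is named: electronic energy, ωB97M-V/def2-TZVP//B3LYP-D3(BJ)/def2-SVP, the gas phase, with a barrier measured from the minimum at the reactant end of the path. In the calculation, one set of structures, the saddle point and the minima on both sides as optimised at B3LYP-D3(BJ)/def2-SVP, gives a barrier in electronic energy above the minimum at the reactant end of the path in the gas phase of 12.9 kcal/mol at B3LYP-D3(BJ)/def2-SVP, 12.3 kcal/mol at M06-2X/6-31G(d), 12.0 kcal/mol at M06-2X/def2-TZVP, 11.3 kcal/mol at PBE0-D3(BJ)/def2-TZVP and 12.3 kcal/mol at ωB97M-V/def2-TZVP. The blind forecast of 7.0 kcal/mol for the barrier in electronic energy above the minimum at the reactant end of the path at ωB97M-V/def2-TZVP//B3LYP-D3(BJ)/def2-SVP in the gas phase was 5.3 kcal/mol too low.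

What does the route look like between the two ends? The path runs in one stage. We go to the saddle point and take the bond that gives up the hydride. The path opens with B1-H1 measuring 1.23 Å at the reactant end of the path, and the saddle point has B1-H1 measuring 1.26 Å at the transition state. The forecast of 1.34 Å for B1-H1 was 0.08 Å too long, which counts as a hit.

Then we look across to the carbon that receives the hydride. The product end of the path has H1-C9 measuring 1.11 Å at the product end of the path, and the saddle point has H1-C9 measuring 1.95 Å at the transition state. The forecast of 1.50 Å for H1-C9 was 0.45 Å too short.

To follow the bonds beyond their lengths we need one more convention. By bond order is meant the Wiberg bond order in the IAO basis, by charge the IAO charge, at B3LYP-D3(BJ)/def2-SVP. The saddle point carries H1-C9 with a bond order of 0.10 at the transition state and B1-H1 with a bond order of 0.79. Around O2 we see C9-O2 with a bond order of 1.49 and B1-O2 with a bond order of 0.46. On the migrating atom we compare H1 with a charge of -0.07 e at the reactant end of the path and H1 with a charge of -0.03 e at the transition state. At the receiving carbon we compare C9 with a charge of 0.29 e at the reactant end of the path and C9 with a charge of 0.31 e at the transition state. At the atom it leaves we compare B1 with a charge of 0.09 e at the reactant end of the path and B1 with a charge of 0.15 e at the transition state.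

How far along does that put the two bonds that are drawn as changing? H1-C9 stands at 10% of its change in bond order, and B1-H1 stands at 16% of its change in bond order. The two forming and breaking bonds have made 13% of their change in bond order on average, with a synchronicity of 0.79 at the transition state. The blind forecast that the transition state would be early holds: the saddle point is early.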